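`c1ccc(-[n:8]2[n:3][cH:6][n:9][n:1]2)cc1>>c1ccc([N-:8][N+:3]#[CH:6])cc1.[N:9]#[N:1]`

`c1cncc(-[n:8]2[n:3][cH:6][n:9][n:1]2)c1>>c1cncc([N-:8][N+:3]#[CH:6])c1.[N:9]#[N:1]`

As drawn, from left to right, either reaction is a loss of dinitrogen from a 2-substituted tetrazole to a nitrile imine.

The single change between the two structures is one atom in the six-membered ring on N8: the phenyl member has a carbon with its hydrogen there, and the 3-pyridyl member has a nitrogen. That nitrogen sits three bonds from N8, outside the reacting ring. The group as a whole stands directly on N8, an atom that loses a bond. Each starting material also holds a five-membered ring of four nitrogens and one carbon: N8, N3, C6, N9 and N1 in turn, with N1 closing back onto N8. C6 carries the only hydrogen of that ring. In both members the same two ring bonds break, C6-N9 and N8-N1, and no bond forms between atoms that were apart. N9 and N1 leave as dinitrogen, joined by a triple bond. What stays behind is an open chain: the six-membered ring on N8, N8 joined to N3, N3 joined to C6, and C6 holding its hydrogen. As drawn, N8 carries the negative charge, N3 carries the positive one, and C6-N3 is a triple bond.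

Both members' barriers are counted from the reactant at its lowest located minimum; the numbers compared are electronic energies at B3LYP-D3(BJ)/def2-SVP; at 1.0 kcal/mol or less a gap counts as too close to call; no structure is optimised anew in the solvent model: the geometries are the gas-phase ones.

In the gas phase the barrier is 40.6 kcal/mol for the phenyl member and 39.2 kcal/mol for the 3-pyridyl member: the two lie 1.4 kcal/mol apart, and the 3-pyridyl member has the lower barrier.

For the phenyl member the barrier in a conductor-like polarizable continuum model of acetonitrile is 42.4 kcal/mol, for the 3-pyridyl member it is 40.8 kcal/mol: the 3-pyridyl member has the lower barrier, by 1.6 kcal/mol.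

Going from the gas phase to the conductor-like model of acetonitrile, the barrier of the phenyl member moves by +1.8 kcal/mol, that of the 3-pyridyl member by +1.6 kcal/mol; with its sign, as the 3-pyridyl member's barrier less the phenyl member's, the gap reads -1.4 kcal/mol and then -1.6 kcal/mol: a move of 0.2 kcal/mol.

Taking the counted pairs of the class together, 46 pairs of 46 reactions, the median size of a barrier's move is 3.0 kcal/mol, that of a gap's move 0.4 kcal/mol; 1.3 kcal/mol or less is the move of eight gaps in ten; of the 30 pairs with a called gap in the gas phase the order is the same in the conductor-like model of acetonitrile for 24, the other way round for none and too close to call for 6; this pair is among those counted.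

If a further pair of this class is in question, the gap in the gas phase carries over to the conductor-like model of acetonitrile as it is, within 1.3 kcal/mol in eight cases of ten; against a gap's 0.4 kcal/mol, a barrier's own median move is 3.0 kcal/mol: twice as much or more; how true the continuum model is lies outside these numbers.

This pair's gap moves by 0.2 kcal/mol, within the allowance of 1.3 kcal/mol; and the order stands: the lower barrier is the 3-pyridyl member's in the gas phase and in the conductor-like model of acetonitrile.

How often such an estimate holds was counted on some computed cases of the class; for further cases it may hold less often.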